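Before anything changes there is one molecule, `C[N:9](N[CH:8]=[O:1])[CH:4](C)[CH3:6]`: a hydrazine whose one nitrogen bears a methyl and an isopropyl group and whose other nitrogen bears a hydrogen and a formyl group. The products as drawn are propene, `C[CH:4]=[CH2:6]`, and `C[N-:9]/[NH+]=[CH:8]\[OH:1]`. O1-H6 forms, while C4-N9 and C6-H6 break. In the calculation, where the path ends, the product molecules lie side by side in one complex.

Atom by atom, the IAO charge, at B3LYP-D3(BJ)/def2-SVP, in e at the reactant end of the path, then at the transition state, then at the product end: N9 -0.14, -0.38, -0.45; C4 0.02, 0.04, -0.10; C6 -0.39, -0.48, -0.31; H6 0.12, 0.30, 0.36; O1 -0.45, -0.44, -0.44; C8 0.31, 0.21, 0.12. N9 is the nitrogen that bears the methyl group and, in the reactant, the isopropyl group; in the product it is drawn with a formal negative charge, next to a nitrogen drawn with a positive one. In the computed charges, on the way to the transition state N9 has become more negative by 0.24 e: the largest such shift among the named atoms. H6 is a hydrogen of one methyl group of the isopropyl unit, bonded to C6 in the reactant and to the formyl oxygen O1 in the product, and on the way to the transition state H6 has become more positive by 0.18 e: the largest such shift among the named atoms. About half of the shift in charge on the named atoms is done by the transition state.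

Again reactant end, transition state, product end of the path: the Wiberg orders (IAO basis, at B3LYP-D3(BJ)/def2-SVP) of the bonds that change: O1-H6 0.00, 0.51, 0.76; C4-N9 0.97, 0.33, 0.00; C6-H6 0.96, 0.32, 0.01; C4-C6 1.01, 1.45, 1.95; C8-O1 1.78, 1.31, 1.14; the bond between C8 and the NH nitrogen also changes, from single to double as drawn. A synchronicity of 1 would mean that the bonds that form or break (O1-H6, C4-N9 and C6-H6) have all gone through the same share of their change in bond order at the transition state; it is 1.00, and the bonds that only change their order are not counted in it. The Wiberg orders of an atom's own changing bonds, summed at the reactant end of the path, then at the transition state, then at the product end: H6 (O1-H6 and C6-H6): 0.96, 0.83, 0.77, with a value at the transition state that is neither its lowest nor its highest by as much as 0.10. For the departure of propene from N9 the calculation gives a barrier in electronic energy above the minimum at the reactant end of the path at ωB97M-V/def2-TZVP//B3LYP-D3(BJ)/def2-SVP in the gas phase that comes to 76.1 kcal/mol.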